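What comes to mind on seeing `CS[C:1](=[S:4])[O:9][C@@H:2](C(N)=O)[CH3:8]>>CS[C:1]([SH:4])=[O:9].NC(=O)[CH:2]=[CH2:8]`? As drawn, from left to right, this step is a Chugaev elimination. The forecaster thought of a single cyclic event, with S4 reaching H8 across a ring of six atoms.

What has to change can be read off the drawing. H8-S4 forms, H8-C8 and C2-O9 break, C8-C2 and O9-C1 each rise to a double bond, and C1-S4 drops to a single bond. C8 is the methyl carbon on C2, which also bears the amide group, and C1 bears the methylthio group.

What would such a step have to pay for? The forecaster reasoned that a strong carbon-hydrogen bond on an unactivated methyl group would be the main expense. It also expected a cost from a ring that holds a long carbon-sulfur double bond. What could pay part of that back? The forecaster argued that sulfur would be a softer and more easily bent acceptor of hydrogen than oxygen. It reasoned that the new carbon-oxygen double bond should help, and that the alkene should gain conjugation with the amide carbonyl. The methylthio group was thought to push electron density into S4 and make it a better base. From this balance the forecaster guessed a figure for the barrier.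

What should the saddle point look like? The forecaster expected heterolytic loosening of C2-O9 to lead the process. It expected H8-C8 to be lengthened with H8-S4 partly formed, and it guessed a figure for each of the two breaking bonds. The forecaster judged both changes to stand roughly midway, so the transition state should be central.

Any energy needs its terms stated, and here the level is ωB97M-V/def2-TZVP//B3LYP-D3(BJ)/def2-SVP in the gas phase and the energies are given in enthalpy, unless something else is named; a barrier is counted from the minimum at the reactant end of the path. How high is the climb, then? The calculation gives a barrier of 38.5 kcal/mol in enthalpy above the minimum at the reactant end of the path at ωB97M-V/def2-TZVP//B3LYP-D3(BJ)/def2-SVP in the gas phase. The blind forecast of 37.0 kcal/mol for the barrier in enthalpy above the minimum at the reactant end of the path at ωB97M-V/def2-TZVP//B3LYP-D3(BJ)/def2-SVP in the gas phase came out 1.5 kcal/mol too low, which counts as a hit. The step also comes with a 4.9 kcal/mol reaction energy in enthalpy between the minima at the two ends of the path at ωB97M-V/def2-TZVP//B3LYP-D3(BJ)/def2-SVP in the gas phase.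

Now the geometry, taking the carbon-hydrogen bond next. The optimised structures have H8-C8 at 1.10 Å at the reactant end of the path and H8-C8 at 1.23 Å at the transition state. The forecast of 1.40 Å for H8-C8 came out 0.17 Å too long.

And the carbon-oxygen bond? The same two structures have C2-O9 at 1.45 Å at the reactant end of the path and C2-O9 at 2.13 Å at the transition state. The forecast of 2.02 Å for C2-O9 came out 0.11 Å too short, which counts as a hit.

What of the bond that H8 is making? The computed path has H8-S4 at 1.84 Å and H8-S4 at 1.36 Å at the product end of the path.

Lengths alone cannot say how far a bond has come, so a second measure has to be defined. By bond order is meant the Wiberg bond order in the IAO basis, by charge the IAO charge, at B3LYP-D3(BJ)/def2-SVP. The three remaining bonds of the ring stand at a bond order of 1.34 for C8-C2 at the transition state, a bond order of 1.50 for O9-C1 and a bond order of 1.31 for C1-S4. For the two breaking bonds, the bond order of H8-C8 at the transition state, 0.60, is larger than that of C2-O9, 0.27.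

Does the path break into stages? The path runs in one stage. Within that single path, along the path C2-O9 changes before H8-C8, and the measure of balance is a synchronicity of 0.74 at the transition state.

How far has each bond come at the saddle point? H8-S4 has made 32% of its change in bond order at the transition state, H8-C8 has made 36% of its change in bond order, and C2-O9 has made 69% of its change in bond order. On average the three forming and breaking bonds stand at 46% of their change in bond order. The blind forecast that the transition state would be central holds: the transition state is central.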